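The ring of atoms in which the bonds change belongs to the step `N[C:5](O)([OH:1])[C:2](O)(O)[NH:7]O>>N[C@@:5](O)([NH:7]O)[C:2](O)(O)[OH:1]`, and at the saddle point it holds four atoms: C5, O1, C2 and N7. In this step a carbon-nitrogen bond forms, a carbon-oxygen bond forms, a carbon-nitrogen bond breaks and a carbon-oxygen bond breaks; the steps of its class, steps that start from one molecule, taken from two public data sets and computed anew, all share this pattern of bonds between the same elements. Membership goes by the changing bonds and by which of them share an atom, not by what else the molecule bears; the largest member has 9 non-hydrogen atoms.

The reactant is a single open-chain molecule built on a two-carbon backbone, drawn neutral and with single bonds alone. C5 bears an amino group and two hydroxyl groups, one of them the group with O1, and its fourth bond goes to C2. C2 bears two hydroxyl groups and N7, the nitrogen of a hydroxyamino group, which also carries one hydrogen. Neither carbon of the backbone carries a hydrogen of its own, and every substituent on the pair is bound through nitrogen or oxygen. At C5, C5-O1 breaks and C5-N7 forms. At C2, C2-N7 breaks and C2-O1 forms. Reactant and product are isomers, and each side of the arrow is one molecule. In the product, C2 carries three hydroxyl groups, and C5 carries the amino group, one hydroxyl group and the hydroxyamino group. The four groups on C5 are now all different, and C5 is a stereocentre, drawn with one defined configuration.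

The two barriers are taken from the minimum at the reactant end of the path; one level serves throughout, B3LYP-D3(BJ)/def2-SVP, for geometries and harmonic frequencies too; free energies are for an ideal gas at 1 atm, 298.15 K; in this class one molecule passes through the saddle point. A free energy of activation holds more than the electronic barrier: the changes in zero-point energy and thermal enthalpy, and the entropy change times minus the temperature. In free energy the barrier of this step reads 80.7 kcal/mol, in electronic energy 85.0 kcal/mol: they differ by the correction, -4.3 kcal/mol. By itself the entropy term is -0.7 kcal/mol: on one molecule's way to the saddle point, translation and nearly all rotation stay as they were. In the 104 steps counted for this class the median correction is -4.1 kcal/mol, four in five from -5.5 kcal/mol to -2.4 kcal/mol; this step's correction lies inside that range. With only the electronic barrier of a further step in hand: take off 4.1 kcal/mol, keep 1.7 kcal/mol as margin; at least four of five counted steps lay inside. For this step the median correction gives 80.9 kcal/mol, the computed barrier 80.7 kcal/mol: a gap of 0.2 kcal/mol, inside the margin.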